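The question is how high the barrier of the step below comes out at each level of theory on the same geometries, and how far the barriers at the other levels lie from the barrier at the level that optimised those geometries.

The reaction as drawn is `C1CO[B:2]([CH3:9])O1.Fc1ccc([C:5](=[O:8])[OH:6])cc1>>[CH4:9].Fc1ccc([C:5]([O:8][B:2]2OCCO2)=[O:6])cc1`. On the left, B2 bears the methyl carbon C9 and two oxygens, and these oxygens tie boron into a five-membered ring through a two-carbon bridge. The other molecule carries the acid group: C5 bears the doubly bonded O8 and the oxygen O6, and O6 carries H6. C5 stands on a benzene ring, with a fluorine on the opposite ring carbon. To reach the right-hand side, B2-C9 and H6-O6 break, and B2-O8 and C9-H6 form. C5-O8 drops to a single bond, and O6-C5 rises to a double bond. C9 leaves as methane, with H6 on it, and B2 ends up on O8.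

As drawn, from left to right, this step is a protonolysis of a carbon-boron bond by a carboxylic acid through a six-membered ring.

At the saddle point, B2, O8, C5, O6, H6 and C9 make up that ring.

Three things are open. How high does this saddle point lie above the separated molecules? Where do the products lie against the reactants? And how far apart do the barriers at the different levels stand?

The saddle point and the minima on both sides were optimised at B3LYP-D3(BJ)/def2-SVP. Each of the three further levels is a single point on those structures.

The setting, unless another is named: electronic energy, B3LYP-D3(BJ)/def2-SVP, the gas phase, with a barrier measured from the separated molecules.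

For the geometry's own level, the calculation arrives at a 21.3 kcal/mol barrier above the separated molecules, in electronic energy at B3LYP-D3(BJ)/def2-SVP in the gas phase. The first single point gives a 30.2 kcal/mol barrier above the separated molecules, in electronic energy at B3LYP/6-31G(d)//B3LYP-D3(BJ)/def2-SVP in the gas phase. The second takes another functional on the same basis set and comes to a 22.1 kcal/mol barrier above the separated molecules, in electronic energy at M06-2X/6-31G(d)//B3LYP-D3(BJ)/def2-SVP in the gas phase. The third keeps the functional of the second, on a different basis set, and yields a 24.8 kcal/mol barrier above the separated molecules, in electronic energy at M06-2X/def2-TZVP//B3LYP-D3(BJ)/def2-SVP in the gas phase.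

Now the two ends of the path, with methane and `O=C(OB1OCCO1)c1ccc(F)cc1` on one side and `CB1OCCO1` and `O=C(O)c1ccc(F)cc1` on the other. The geometry's own level assigns the step a reaction energy of -21.1 kcal/mol between the separate, relaxed molecules of the two sides, in electronic energy at B3LYP-D3(BJ)/def2-SVP in the gas phase. The first single point assigns it a reaction energy of -23.9 kcal/mol between the separate, relaxed molecules of the two sides, in electronic energy at B3LYP/6-31G(d)//B3LYP-D3(BJ)/def2-SVP in the gas phase. The second yields a reaction energy of -24.9 kcal/mol between the separate, relaxed molecules of the two sides, in electronic energy at M06-2X/6-31G(d)//B3LYP-D3(BJ)/def2-SVP in the gas phase. The third yields a reaction energy of -20.5 kcal/mol between the separate, relaxed molecules of the two sides, in electronic energy at M06-2X/def2-TZVP//B3LYP-D3(BJ)/def2-SVP in the gas phase.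

How far does each barrier stand from the value at the geometry's own level? The levels come in the same sequence as before, beginning with the first single point. Set against B3LYP-D3(BJ)/def2-SVP, B3LYP/6-31G(d)//B3LYP-D3(BJ)/def2-SVP raises the barrier, counted from the separated molecules, by 8.9 kcal/mol; both barriers are in electronic energy in the gas phase. The second single point comes next, on the basis set of the first. Set against B3LYP-D3(BJ)/def2-SVP, M06-2X/6-31G(d)//B3LYP-D3(BJ)/def2-SVP moves the barrier, counted from the separated molecules, by 0.8 kcal/mol: the two values count as about the same; both barriers are in electronic energy in the gas phase. The third single point remains. Set against B3LYP-D3(BJ)/def2-SVP, M06-2X/def2-TZVP//B3LYP-D3(BJ)/def2-SVP raises the barrier, counted from the separated molecules, by 3.5 kcal/mol; both barriers are in electronic energy in the gas phase.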